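Which groups sit on the reacting atoms? Take the step as drawn: `COC(=O)[C:4]1=[CH:7][C@H:2]2C[C@@](C)([N+](=O)[O-])[C@@H:1]1[O:3][C:8]2=O>>COC(=O)[C:4]1=[CH:1][C@](C)([N+](=O)[O-])C[CH:2]=[CH:7]1.O=[C:8]=[O:3]`. C1 carries O3 and stands next to the carbon that bears the methyl and nitro groups. Its other neighbour, C4, bears the methyl ester group. C8 is the carbonyl carbon of the lactone bridge, tied to O3 and to C2. The step drawn here, read from left to right, is a retro-Diels-Alder loss of carbon dioxide from the bicyclic adduct of a 2-pyrone and an alkene. Two bonds break, C2-C8 and C1-O3, and C8 leaves with O3 as carbon dioxide. In the six-membered ring that remains, C4-C1 rises to a double bond, C2-C7 rises to a double bond and C7-C4 drops to a single bond; in the departing carbon dioxide, C8-O3 rises to a double bond.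

What could one say of the height of this step from the drawing alone? The forecaster reasoned that the ester would conjugate with the forming double bond and lower the transition state. It reasoned that the nitro-bearing carbon would disfavour positive character at C1, but that the process would stay essentially pericyclic. The forecaster argued that breaking a strong carbon-oxygen bond should add to the barrier. The forecaster expected the reaction to run downhill in electronic energy, because carbon dioxide should be very stable and the diene should gain conjugation with the ester.

Before any number, what exactly is being counted? Barriers are counted from the reactant at its lowest located minimum; unless something else is named they are given in electronic energy, in the gas phase, at ωB97M-V/def2-TZVP//B3LYP-D3(BJ)/def2-SVP. How high, then, is the saddle point? The calculation finds a barrier in electronic energy above the reactant at its lowest located minimum at ωB97M-V/def2-TZVP//B3LYP-D3(BJ)/def2-SVP in the gas phase that comes to 39.8 kcal/mol. The blind forecast of 30.0 kcal/mol for the barrier in electronic energy above the reactant at its lowest located minimum at ωB97M-V/def2-TZVP//B3LYP-D3(BJ)/def2-SVP in the gas phase lies 9.8 kcal/mol under the calculated value.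

Is one number enough for the word barrier? Zero-point energy comes in next, with a barrier in electronic energy with zero-point energy above the reactant at its lowest located minimum at ωB97M-V/def2-TZVP//B3LYP-D3(BJ)/def2-SVP in the gas phase that comes to 37.2 kcal/mol. Enthalpy brings a barrier in enthalpy above the reactant at its lowest located minimum at ωB97M-V/def2-TZVP//B3LYP-D3(BJ)/def2-SVP in the gas phase that comes to 37.5 kcal/mol. Free energy brings a barrier in free energy (harmonic, 1 atm) above the reactant at its lowest located minimum at ωB97M-V/def2-TZVP//B3LYP-D3(BJ)/def2-SVP in the gas phase that comes to 36.9 kcal/mol. The treatment of low modes leaves a barrier in free energy (low modes after Grimme, 1 atm) above the reactant at its lowest located minimum at ωB97M-V/def2-TZVP//B3LYP-D3(BJ)/def2-SVP in the gas phase that comes to 36.8 kcal/mol. The standard state fixes the reference concentration or pressure at which each species in a free energy is counted. On the concentration scale the step shows a barrier in free energy (harmonic, 1 M) above the reactant at its lowest located minimum at ωB97M-V/def2-TZVP//B3LYP-D3(BJ)/def2-SVP in the gas phase that comes to 36.9 kcal/mol. With the low modes treated as well, it shows a barrier in free energy (low modes after Grimme, 1 M) above the reactant at its lowest located minimum at ωB97M-V/def2-TZVP//B3LYP-D3(BJ)/def2-SVP in the gas phase that comes to 36.8 kcal/mol. At the level of the geometries themselves, going from electronic energy to free energy (harmonic, 1 atm) at B3LYP-D3(BJ)/def2-SVP in the gas phase lowers the barrier, counted from the reactant at its lowest located minimum, by 2.9 kcal/mol.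

And how much hangs on the method, with the structures held fixed? The barrier in electronic energy above the reactant at its lowest located minimum in the gas phase, always with the saddle point and the minima on both sides as optimised at B3LYP-D3(BJ)/def2-SVP, comes to 32.6 kcal/mol at B3LYP-D3(BJ)/def2-SVP, 31.9 kcal/mol at B3LYP-D3(BJ)/6-31G(d), 42.4 kcal/mol at M06-2X/6-31G(d), 38.0 kcal/mol at PBE0-D3(BJ)/def2-SVP and 39.8 kcal/mol at ωB97M-V/def2-TZVP. With the functional kept and the basis set swapped, set against B3LYP-D3(BJ)/def2-SVP, B3LYP-D3(BJ)/6-31G(d)//B3LYP-D3(BJ)/def2-SVP moves the barrier, counted from the reactant at its lowest located minimum, by 0.7 kcal/mol, which counts as about the same, both in electronic energy in the gas phase. With the functional swapped as well, set against B3LYP-D3(BJ)/def2-SVP, M06-2X/6-31G(d)//B3LYP-D3(BJ)/def2-SVP raises the barrier, counted from the reactant at its lowest located minimum, by 9.8 kcal/mol, both in electronic energy in the gas phase. The remaining comparison is this one: set against B3LYP-D3(BJ)/def2-SVP, PBE0-D3(BJ)/def2-SVP//B3LYP-D3(BJ)/def2-SVP raises the barrier, counted from the reactant at its lowest located minimum, by 5.4 kcal/mol, both in electronic energy in the gas phase.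

Where does the step lead? The path ends with a reaction energy in electronic energy between the minima at the two ends of the path at ωB97M-V/def2-TZVP//B3LYP-D3(BJ)/def2-SVP in the gas phase that comes to -6.3 kcal/mol. The geometry's own level has a reaction energy in electronic energy between the minima at the two ends of the path at B3LYP-D3(BJ)/def2-SVP in the gas phase that comes to -9.0 kcal/mol. The separated products show a reaction energy in electronic energy between the separate, relaxed molecules of the two sides at ωB97M-V/def2-TZVP//B3LYP-D3(BJ)/def2-SVP in the gas phase that comes to -2.4 kcal/mol. The blind forecast of -12.0 kcal/mol for the reaction energy in electronic energy between the separate, relaxed molecules of the two sides at ωB97M-V/def2-TZVP//B3LYP-D3(BJ)/def2-SVP in the gas phase lies 9.6 kcal/mol under the calculated value.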